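Notes to self on the bromofuran plus cyanoalkyne cycloaddition. Start with what is drawn. The diene partner is `Br[c:9]1o[cH:2][cH:3][cH:6]1`, a five-membered ring with one oxygen. Its two carbons next to the oxygen are C9 and C2. C9 bears the bromine, C2 bears a hydrogen. C6 and C3 are the two inner carbons. The other partner is `N#C[C:4]#[CH:8]`. C4 bears the cyano group and C8 is the alkyne end with a hydrogen.

The fork is only about orientation. On path 2 the new bonds are C9-C4 and C2-C8, giving `N#C[C:4]1=[CH:8][C@@H:2]2[CH:3]=[CH:6][C@@:9]1(Br)O2`, with the bromine-bearing carbon bonded to the cyano-bearing carbon. On path 1 the new bonds are C9-C8 and C2-C4, giving `N#C[C:4]1=[CH:8][C@@:9]2(Br)[CH:6]=[CH:3][C@@H:2]1O2`. In both products the oxygen bridges C9 and C2. In both paths the reacting atoms make a ring of six atoms at the transition state.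

What would one expect from the structures alone? The forecaster reasoned that the bromine would push the nucleophilic character of the diene to C2. It reasoned that the cyano group would leave C8 as the electrophilic end of the alkyne. Path 2 should then pair the two reactive ends, while path 1 should pair them the wrong way round. The forecaster thought that the two substituents meeting at C9 and C4 would count a little against path 2, but it judged that this would weigh too lightly to change the order. The forecaster expected that path 2 would have the lower barrier by a small gap.

Convention for the energies: unless something else is named, an energy here is an electronic energy at ωB97M-V/def2-TZVP on geometries from B3LYP-D3(BJ)/def2-SVP in the gas phase, and a barrier is counted from the separated molecules. On which barrier lies below the other, the blind forecast that path 2 would have the lower barrier does not hold: the barrier in electronic energy above the separated molecules at ωB97M-V/def2-TZVP//B3LYP-D3(BJ)/def2-SVP in the gas phase on path 2, 22.3 kcal/mol, is higher than that on path 1, 21.1 kcal/mol. The blind forecast of 1.5 kcal/mol for the gap by which path 2 would lie below the other, both barriers taken in electronic energy above the separated molecules at ωB97M-V/def2-TZVP//B3LYP-D3(BJ)/def2-SVP in the gas phase, came out 2.7 kcal/mol too large.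

Now each saddle point in turn. For bond progress and charges, charges are IAO charges and bond orders are Wiberg bond orders in the IAO basis, at B3LYP-D3(BJ)/def2-SVP. Along path 2 the optimised structure shows that C2-C8 at the transition state of path 2, 1.91 Å, is shorter than C9-C4, 2.50 Å, and C2-C8 is further along than C9-C4 at the transition state of path 2. For path 1 the geometry says that C9-C8 at the transition state of path 1, 1.98 Å, is shorter than C2-C4, 2.36 Å, and at the transition state of path 1, C2-C4 is less advanced than C9-C8. Worth noting for later: the bond named as further along involves C8 in each case. As to position along the reaction coordinate, the transition state is early in both paths.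

Charges next. For the diene ends, the two paths are about the same in the charge on C9 and the charge on C2, all at the transition state. On the alkyne side, path 2 has C4 with a charge of -0.11 e at the transition state of path 2 and C8 with a charge of -0.15 e. Path 1 has C8 with a charge of -0.15 e at the transition state of path 1 and C4 with a charge of -0.11 e.

For the product side, the reaction energy in electronic energy between the separate, relaxed molecules of the two sides at ωB97M-V/def2-TZVP//B3LYP-D3(BJ)/def2-SVP in the gas phase on path 2, -19.1 kcal/mol, and that on path 1, -19.7 kcal/mol, are about the same.

The verdict from the computed barriers: path 1 is favoured over path 2, of the paths computed, and the barrier in electronic energy above the separated molecules at ωB97M-V/def2-TZVP//B3LYP-D3(BJ)/def2-SVP in the gas phase of path 1 lies 1.2 kcal/mol below that of path 2. Caution for my later self: only one of the two levels tried names this winner, and the verdict above belongs to ωB97M-V/def2-TZVP. At the level of the geometries themselves, the barrier in electronic energy above the separated molecules at B3LYP-D3(BJ)/def2-SVP in the gas phase on path 2, 16.8 kcal/mol, and that on path 1, 17.4 kcal/mol, are about the same.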